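We start with what the drawing gives us. On the board stands `C=C/[CH:4]=[N+:6](/C)[CH2-:5].CCOC[C:9]#[CH:2]>>C=C[C@H:4]1[N:6](C)[CH2:5][CH:2]=[C:9]1COCC`, and the second member has the alkyne `[CH:2]#[C:9]CCOC` in place of `[CH:2]#[C:9]COCC`. The azomethine ylide `C=C/[CH:4]=[N+:6](\[CH2-:5])C` is common to both. C4 carries a vinyl group, N6 carries a methyl group, and C5 is a methylene end. On the alkyne, C2 is the terminal carbon and C9 the internal one. Two bonds form, C4-C9 and C5-C2, and the product ring has five atoms. C9-C2, a triple bond in the alkyne, stands as a double bond in the product, and C4-N6 drops to a single bond.

Both side chains hang on C9, an atom that gains a bond, and both begin with a methylene. The change lies one atom out from there. In the ethoxy member the oxygen stands on that methylene and carries an ethyl group. In the methoxymethyl member a second methylene comes between, and the oxygen carries a methyl group.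

The forecaster expected a small effect in either case, because saturated carbon would insulate the oxygen from the triple bond. It reasoned that the nearer oxygen would pull weakly on the alkyne and make it a slightly better partner for the ylide. That pull should fade with the oxygen one carbon further out. The distortion at C9 should be nearly identical in the two members. The forecaster expected the ethoxy member to have the slightly lower barrier, by a margin small enough to call the two about the same.

Here the level is ωB97M-V/def2-TZVP//B3LYP-D3(BJ)/def2-SVP in the gas phase, energies are told in electronic energy and a barrier is measured from the separated molecules, save where something else is named. The blind forecast that the two barriers would come out about the same does not hold: the barrier in electronic energy above the separated molecules at ωB97M-V/def2-TZVP//B3LYP-D3(BJ)/def2-SVP in the gas phase for the ethoxy member, -0.2 kcal/mol, is lower than that for the methoxymethyl member, 3.0 kcal/mol. As for the margin, the blind forecast of 0.5 kcal/mol for the gap between the two barriers in electronic energy above the separated molecules at ωB97M-V/def2-TZVP//B3LYP-D3(BJ)/def2-SVP in the gas phase came out 2.7 kcal/mol too small. In the calculation, the barrier in electronic energy above the separated molecules at ωB97M-V/def2-TZVP//B3LYP-D3(BJ)/def2-SVP in the gas phase of the ethoxy member lies 3.2 kcal/mol below that of the methoxymethyl member.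

Now we look at each transition state. In both members the reacting atoms form a ring of five atoms. The chain stands on C9. The bond to ask about next is C4-C9, and beside it C5-C2. C4-C9 at the transition state of the ethoxy member, 2.64 Å, is longer than C5-C2, 2.34 Å. For the other member, C5-C2 at the transition state of the methoxymethyl member, 2.31 Å, is shorter than C4-C9, 2.66 Å.

To speak of how far the bonds have come, we need one convention: the bond orders are of Wiberg's kind, in the IAO basis, at B3LYP-D3(BJ)/def2-SVP. The two members are about the same in the C4-C9 distance, the C5-C2 distance, the mean share of their change in bond order that the two forming bonds have made and the synchronicity, all at the transition state. The transition state is early in both members.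

We turn to where the step ends: the reaction energy in electronic energy between the separate, relaxed molecules of the two sides at ωB97M-V/def2-TZVP//B3LYP-D3(BJ)/def2-SVP in the gas phase for the ethoxy member, -83.4 kcal/mol, is lower than that for the methoxymethyl member, -81.1 kcal/mol. One comparison remains for the board, on the level that supplied the geometries: the barrier in electronic energy above the separated molecules at B3LYP-D3(BJ)/def2-SVP in the gas phase for the ethoxy member, -2.8 kcal/mol, is lower than that for the methoxymethyl member, -0.1 kcal/mol.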